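Trace the reaction `Fc1ccccc1[C:3]([CH:1]=[C:7]=[O:4])=[O:8].C[C:2]#[CH:9]>>C[c:2]1[o:8][c:3](-c2ccccc2F)[cH:1][c:7](=[O:4])[cH:9]1` along its path, and say where the transition state lies and how the new bonds change relative to each other.

Two bonds have to be made, O8-C2 and C7-C9, and the drawing marks none as broken outright. The rest is a shift of multiple bonds. In `[O:4]=[C:7]=[CH:1][C:3](=[O:8])c1ccccc1F` the chain runs O4, C7, C1, C3, O8: O4 is double-bonded to C7, C7 is double-bonded to C1, C1 is singly bonded to C3, and C3 is double-bonded to O8 and carries the fluorophenyl ring. In `[CH:9]#[C:2]C` C2 carries the methyl group and is triple-bonded to C9, which carries a hydrogen. O8 bonds to C2 and C7 bonds to C9, so a ring closes. The product `C[c:2]1[cH:9][c:7](=[O:4])[cH:1][c:3](-c2ccccc2F)[o:8]1` holds a six-membered ring. Read around, that ring runs O8, C3, C1, C7, C9, C2. In it O8-C3 drops to a single bond, C1-C7 drops to a single bond, and C3-C1 rises to a double bond. C2-C9 goes from triple to double as drawn, and O4 stays on C7 as a carbonyl oxygen. The fluorophenyl ring stays on C3, the methyl group on C2.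

The step drawn here, read from left to right, is a [4+2] cycloaddition of an alpha-oxoketene with an alkyne to a 4H-pyran-4-one.

For the numbers, what follows is electronic energy at B3LYP-D3(BJ)/def2-SVP in the gas phase wherever nothing else is named, with each barrier counted from the complex of the two partners. Bond orders are Wiberg bond orders in the IAO basis.

Look at the atom pairs O8 and C2, and C7 and C9. In the calculation, at 1% of the stretch of the path in which the bonds change the electronic energy at B3LYP-D3(BJ)/def2-SVP in the gas phase is 11.8 kcal/mol above the complex of the two partners, with O8-C2 at 2.53 Å (bond order 0.03), C7-C9 at 2.44 Å (0.09).

Where does the transition state lie? The transition state comes at 31% of the stretch of the path in which the bonds change.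

How high is that point? The climb comes out as an 18.5 kcal/mol barrier in electronic energy above the complex of the two partners at B3LYP-D3(BJ)/def2-SVP in the gas phase. A second computed figure for the climb is a 24.4 kcal/mol barrier in electronic energy above the complex of the two partners at ωB97M-V/def2-TZVP//B3LYP-D3(BJ)/def2-SVP in the gas phase.

How far have the bond changes come there? Judged by how far the bond changes have come at the transition state, 24% on average (under 40% early, over 60% late), the transition state is early; the per cent of the stretch says where it lies on the way, which is another measure.

Which of O8-C2 and C7-C9 has come further at that point? At the transition state, O8-C2 is less advanced than C7-C9.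

The path has a single stage.

Do the two new bonds change together or one after the other? Along the path O8-C2 lags behind C7-C9. Measured along the stretch, C7-C9 reaches half of its change at 39% of the stretch of the path in which the bonds change, and O8-C2 reaches half of its change at 63% of that stretch.

Turn now to O8-C2 and C7-C9 once more. On the computed path, at 98% of the stretch of the path in which the bonds change the electronic energy at B3LYP-D3(BJ)/def2-SVP in the gas phase is 37.7 kcal/mol below the complex of the two partners, with O8-C2 at 1.49 Å (bond order 0.96), C7-C9 at 1.49 Å (1.03).

The point at 98% of that stretch is not the path's end: its energy stands 19.4 kcal/mol above the minimum at the product end of the path. The calculation gives a reaction energy in electronic energy between the minima at the two ends of the path at B3LYP-D3(BJ)/def2-SVP in the gas phase that comes to -57.1 kcal/mol.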